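I look at the bonds to be made and broken in `C/[CH:2]=[N+:5](/C)[O-:9].CC[N:3]=[C:7]=S>>CC[N:3]1[O:9][N:5](C)[C@H:2](C)[C:7]1=S`. Two bonds form: C2-C7 and O9-N3. No bond breaks outright as drawn. C2-N5 drops to a single bond. C7-N3 drops to a single bond. Now I read the partners. In the nitrone, C2 carries a methyl group and a hydrogen, N5 carries a methyl group and the formal positive charge, and O9 carries the formal negative charge. In the isothiocyanate, N3 carries the ethyl group and C7 carries the sulfur. I join the ends. O9 now links N3 and N5, C2 is bonded to C7, and the formal charges are gone. The product holds a five-membered ring, and its carbon-sulfur double bond stays as drawn. The saddle point I follow is the exo one.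

As drawn, from left to right, this step is a 1,3-dipolar cycloaddition of a nitrone to an isothiocyanate. This way round at the carbon-nitrogen double bond is one of several ways in which these two partners could add: at either double bond of the isothiocyanate group, and either way round at each; calculation alone does not settle which way such partners take in an experiment.

Now the open questions. How high is the climb to that saddle point? Is there one number for it, or several? What does each kind of energy do to it? What does a change of level do on unchanged geometries?

I need a convention before I can say anything: what follows is electronic energy at ωB97M-V/def2-TZVP on geometries from B3LYP-D3(BJ)/def2-SVP in the gas phase, with each barrier counted from the separated molecules, wherever nothing else is named. My starting number is a barrier of 26.6 kcal/mol in electronic energy above the separated molecules at ωB97M-V/def2-TZVP//B3LYP-D3(BJ)/def2-SVP in the gas phase. I step away from the bare electronic energy one kind at a time. With zero-point energy the step carries a barrier of 28.7 kcal/mol in electronic energy with zero-point energy above the separated molecules at ωB97M-V/def2-TZVP//B3LYP-D3(BJ)/def2-SVP in the gas phase. The next kind along brings a barrier of 27.5 kcal/mol in enthalpy above the separated molecules at ωB97M-V/def2-TZVP//B3LYP-D3(BJ)/def2-SVP in the gas phase.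

The free energy of activation is the free-energy gap between the saddle point and the separated molecules in their standard state. I write down a barrier of 42.9 kcal/mol in free energy (harmonic, 1 atm) above the separated molecules at ωB97M-V/def2-TZVP//B3LYP-D3(BJ)/def2-SVP in the gas phase. The low modes get their own treatment, and I write down a barrier of 42.9 kcal/mol in free energy (low modes after Grimme, 1 atm) above the separated molecules at ωB97M-V/def2-TZVP//B3LYP-D3(BJ)/def2-SVP in the gas phase. I change the standard state and stay harmonic, which leaves a barrier of 41.0 kcal/mol in free energy (harmonic, 1 M) above the separated molecules at ωB97M-V/def2-TZVP//B3LYP-D3(BJ)/def2-SVP in the gas phase. I keep that standard state and treat the low modes again, which leaves a barrier of 41.0 kcal/mol in free energy (low modes after Grimme, 1 M) above the separated molecules at ωB97M-V/def2-TZVP//B3LYP-D3(BJ)/def2-SVP in the gas phase.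

That closes the kinds of energy. Now the geometries stay as they are and only the level moves. One set of structures, the saddle point and the minima on both sides as optimised at B3LYP-D3(BJ)/def2-SVP, gives a barrier in electronic energy above the separated molecules in the gas phase of 19.5 kcal/mol at B3LYP-D3(BJ)/def2-SVP, 26.2 kcal/mol at B3LYP/6-31G(d), 22.4 kcal/mol at PBE0-D3(BJ)/def2-TZVP, 28.3 kcal/mol at ωB97X-D/def2-TZVP and 26.6 kcal/mol at ωB97M-V/def2-TZVP. I compare each against the geometry's own level. For a start, with B3LYP-D3(BJ)/def2-SVP as the reference, B3LYP/6-31G(d)//B3LYP-D3(BJ)/def2-SVP gives a barrier, counted from the separated molecules, that is 6.7 kcal/mol higher, in electronic energy in the gas phase. Next, with B3LYP-D3(BJ)/def2-SVP as the reference, PBE0-D3(BJ)/def2-TZVP//B3LYP-D3(BJ)/def2-SVP gives a barrier, counted from the separated molecules, that is 2.9 kcal/mol higher, in electronic energy in the gas phase. Then, with B3LYP-D3(BJ)/def2-SVP as the reference, ωB97X-D/def2-TZVP//B3LYP-D3(BJ)/def2-SVP gives a barrier, counted from the separated molecules, that is 8.8 kcal/mol higher, in electronic energy in the gas phase.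

Where does the step lead? The step ends with a 19.6 kcal/mol reaction energy in electronic energy between the minima at the two ends of the path at B3LYP-D3(BJ)/def2-SVP in the gas phase. The path shows a 13.7 kcal/mol reaction energy in electronic energy between the minima at the two ends of the path at ωB97M-V/def2-TZVP//B3LYP-D3(BJ)/def2-SVP in the gas phase.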